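Bonds to make and break in `CC(C)(C)Oc1ccc[c:7](-[c:1]2[n:4][o:3][c:6](=O)[o:2]2)c1>>CC(C)(C)Oc1ccc[c:7]([N:4]=[C:1]=[O:2])c1.O=[C:6]=[O:3]`: C7-N4 forms, and C7-C1, N4-O3 and C6-O2 break. The step drawn here, read from left to right, is a loss of carbon dioxide from a dioxazolone to an isocyanate (the Lossen type). Left side, one molecule, `CC(C)(C)Oc1ccc[c:7](-[c:1]2[n:4][o:3][c:6](=O)[o:2]2)c1`: a benzene ring with the dioxazolone on C7 and, meta to C7, an ether oxygen that bears a carbon with three methyl groups. The dioxazolone is a five-membered ring. Going round it from C1, the atoms are N4, O3, C6 and O2, with O2 bonded back to C1. C6 also carries a carbonyl oxygen outside the ring, one that has no label. C1 has three neighbours on this side: C7, N4 and O2. Right side, two molecules. The isocyanate is `CC(C)(C)Oc1ccc[c:7]([N:4]=[C:1]=[O:2])c1`, and in it C7 is bonded straight to N4: C7 passes from C1 to N4. N4 has C1 and O3 as neighbours on the left, C1 and C7 on the right. C1-O2 rises to a double bond, and C1 ends up in the middle of the chain N4, C1, O2, with two neighbours and no tie to the benzene ring. O2 has lost C6 and is a terminal atom now. The second product is carbon dioxide, `O=[C:6]=[O:3]`, made of C6, O3 and the unlabelled carbonyl oxygen. O3-C6 rises to a double bond, with O3 a terminal atom as well. The geometries come from B3LYP-D3(BJ)/def2-SVP and stay the same at both levels; electronic energies in the gas phase are used throughout; a reaction energy is the difference between the separate, relaxed molecules of the two sides. The reaction energy of this step is -40.5 kcal/mol at M06-2X/def2-TZVP, -38.6 kcal/mol at ωB97M-V/def2-TZVP, a shift of +1.9 kcal/mol. Among the 256 steps counted for this class, shifts run from +1.4 kcal/mol to +1.9 kcal/mol in eight cases of ten, with a median of +1.6 kcal/mol; this step, one of those counted, lies at the upper end of that span. For a further step of this class, the estimate of the reaction energy at ωB97M-V/def2-TZVP is the value at M06-2X/def2-TZVP plus 1.6 kcal/mol, with a margin of 0.3 kcal/mol, that span's farthest reach from its median; that margin is on the change of level alone. For this step the rule yields -40.5 kcal/mol plus 1.6 kcal/mol, that is -38.9 kcal/mol; at ωB97M-V/def2-TZVP the calculation gives -38.6 kcal/mol, a gap of 0.3 kcal/mol, inside the margin.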